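In `CC(=O)OCc1cc[c:7]([N+:8]#[C-:3])cc1` the ring carbon C7 carries nitrogen N8, and N8 is triple-bonded to the terminal carbon C3. N8 bears a formal positive charge and C3 a formal negative charge. The ring is six-membered, and at the para position it carries a methylene group bound to the oxygen of an acetate ester. The step as drawn is `CC(=O)OCc1cc[c:7]([N+:8]#[C-:3])cc1>>CC(=O)OCc1cc[c:7]([C:3]#[N:8])cc1`. As drawn, from left to right, this step is a rearrangement of an isocyanide to a nitrile. C7-C3 forms and C7-N8 breaks. The triple bond between the two terminal atoms stands on both sides of the arrow, and the ester arm is the same on both sides. In the product no formal charge remains on C3 or N8.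

The forecaster pictured C3 swinging round onto C7 as C7-N8 gave way. The forecaster judged the para arm too remote from C7 to change the barrier appreciably. It reasoned that the methylene carbon should insulate the ester from the ring. The forecaster argued that the height of the barrier should stem from a strong bond to the ring breaking while the new bond forms. The forecaster expected a clear release of energy on reaching the nitrile. It reasoned that the nitrile should gain by carrying no formal charges and by trading the bond from ring to nitrogen for a stronger one from ring to carbon. The forecaster thought that conjugation of the ring with nitrogen in the reactant should trim that gain slightly.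

For the numbers, energies are given in electronic energy at ωB97M-V/def2-TZVP//B3LYP-D3(BJ)/def2-SVP in the gas phase, unless something else is named, and a barrier is counted from the reactant at its lowest located minimum. The calculation finds a barrier in electronic energy above the reactant at its lowest located minimum at ωB97M-V/def2-TZVP//B3LYP-D3(BJ)/def2-SVP in the gas phase that comes to 37.3 kcal/mol. The blind forecast of 38.0 kcal/mol for the barrier in electronic energy above the reactant at its lowest located minimum at ωB97M-V/def2-TZVP//B3LYP-D3(BJ)/def2-SVP in the gas phase was 0.7 kcal/mol too high, which counts as a hit.

The free energy of activation is the difference in Gibbs free energy between the transition state and the reactant, at a stated temperature and standard state. The first correction brings in the zero-point term, with a barrier in electronic energy with zero-point energy above the reactant at its lowest located minimum at ωB97M-V/def2-TZVP//B3LYP-D3(BJ)/def2-SVP in the gas phase that comes to 35.6 kcal/mol. Enthalpy is next, with a barrier in enthalpy above the reactant at its lowest located minimum at ωB97M-V/def2-TZVP//B3LYP-D3(BJ)/def2-SVP in the gas phase that comes to 35.5 kcal/mol. Free energy then appears as a barrier in free energy (harmonic, 1 atm) above the reactant at its lowest located minimum at ωB97M-V/def2-TZVP//B3LYP-D3(BJ)/def2-SVP in the gas phase that comes to 35.9 kcal/mol. The treatment of low modes after Grimme yields a barrier in free energy (low modes after Grimme, 1 atm) above the reactant at its lowest located minimum at ωB97M-V/def2-TZVP//B3LYP-D3(BJ)/def2-SVP in the gas phase that comes to 35.8 kcal/mol. For the other standard state, the pair is a barrier in free energy (harmonic, 1 M) above the reactant at its lowest located minimum at ωB97M-V/def2-TZVP//B3LYP-D3(BJ)/def2-SVP in the gas phase that comes to 35.9 kcal/mol and a barrier in free energy (low modes after Grimme, 1 M) above the reactant at its lowest located minimum at ωB97M-V/def2-TZVP//B3LYP-D3(BJ)/def2-SVP in the gas phase that comes to 35.8 kcal/mol.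

The path of this step begins at a minimum of its own, which offers a second possible zero for the count. The climb along the path is a barrier in electronic energy above the minimum at the reactant end of the path at ωB97M-V/def2-TZVP//B3LYP-D3(BJ)/def2-SVP in the gas phase that comes to 37.3 kcal/mol.

At the end of the path stands the nitrile `CC(=O)OCc1ccc(C#N)cc1`, with a -19.6 kcal/mol reaction energy in electronic energy between the minima at the two ends of the path at ωB97M-V/def2-TZVP//B3LYP-D3(BJ)/def2-SVP in the gas phase. The companion figure for these two ends is a -19.2 kcal/mol reaction energy in electronic energy between the minima at the two ends of the path at B3LYP-D3(BJ)/def2-SVP in the gas phase. The remaining figure is a -19.6 kcal/mol reaction energy in electronic energy between the separate, relaxed molecules of the two sides at ωB97M-V/def2-TZVP//B3LYP-D3(BJ)/def2-SVP in the gas phase. The blind forecast of -22.0 kcal/mol for the reaction energy in electronic energy between the separate, relaxed molecules of the two sides at ωB97M-V/def2-TZVP//B3LYP-D3(BJ)/def2-SVP in the gas phase was 2.4 kcal/mol too low.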